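`C=C(C)[C:2]1=[CH:6][CH:1]=[CH:3]C[CH2:9]1`

Two bonds to one hydrogen carry this step: H9-C9 breaks and H9-C3 forms. The reactant is `C=C(C)[C:2]1=[CH:6][CH:1]=[CH:3]C[CH2:9]1` and the product is `C=C(C)[C:2]1=[CH:9]C[CH2:3][CH:1]=[CH:6]1`.

Where do these atoms sit? Both molecules hold a six-membered ring of carbon atoms, and C2 of that ring bears an isopropenyl group that is drawn the same on both sides. In the reactant C9 is a methylene carbon next to C2, and C3 is the end of the ring's diene, which runs through C2, C6, C1 and C3. H9 leaves one end of this chain of five carbons and arrives at the other.

What happens to the bonds in between? C9-C2 rises to a double bond, and C2-C6 drops to a single bond. C6-C1 rises to a double bond, and C1-C3 drops to a single bond. The diene is thereby moved along the ring by one position, and C3 becomes a methylene carbon in place of C9.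

At which level were the structures found, and from where is the climb counted? Here what follows is electronic energy at B3LYP-D3(BJ)/def2-SVP in the gas phase wherever nothing else is named, with each barrier counted from the reactant at its lowest located minimum.

How high is the saddle point for the passage of H9? For the geometry's own level the result is a barrier in electronic energy above the reactant at its lowest located minimum at B3LYP-D3(BJ)/def2-SVP in the gas phase that comes to 45.6 kcal/mol. Reactant and product differ only in the place of the diene relative to the isopropenyl group, and the calculation finds a 2.2 kcal/mol reaction energy in electronic energy between the separate, relaxed molecules of the two sides at B3LYP-D3(BJ)/def2-SVP in the gas phase.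

What does a single point with another functional in the same basis set give? The answer is a barrier in electronic energy above the reactant at its lowest located minimum at ωB97X-D/def2-SVP//B3LYP-D3(BJ)/def2-SVP in the gas phase that comes to 46.3 kcal/mol, beside a 1.7 kcal/mol reaction energy in electronic energy between the separate, relaxed molecules of the two sides at ωB97X-D/def2-SVP//B3LYP-D3(BJ)/def2-SVP in the gas phase. Against the geometry's own level, going from B3LYP-D3(BJ)/def2-SVP to ωB97X-D/def2-SVP//B3LYP-D3(BJ)/def2-SVP, in electronic energy in the gas phase, moves the barrier, counted from the reactant at its lowest located minimum, by 0.7 kcal/mol, which counts as about the same.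

And what of the level that changes both functional and basis set? Computed there are a barrier in electronic energy above the reactant at its lowest located minimum at ωB97M-V/def2-TZVP//B3LYP-D3(BJ)/def2-SVP in the gas phase that comes to 46.1 kcal/mol and a 1.4 kcal/mol reaction energy in electronic energy between the separate, relaxed molecules of the two sides at ωB97M-V/def2-TZVP//B3LYP-D3(BJ)/def2-SVP in the gas phase. For this last pair of levels, going from B3LYP-D3(BJ)/def2-SVP to ωB97M-V/def2-TZVP//B3LYP-D3(BJ)/def2-SVP, in electronic energy in the gas phase, moves the barrier, counted from the reactant at its lowest located minimum, by 0.5 kcal/mol, which counts as about the same.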